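`c1ccc([C:1]#[N+:3][S-:5])cc1.c1csc([C:8]#[CH:7])c1>>c1ccc(-[c:1]2[n:3][s:5][cH:7][c:8]2-c2cccs2)cc1`

`c1ccc([C:1]#[N+:3][S-:5])cc1.COC[C:8]#[CH:7]>>COC[c:8]1[c:1](-c2ccccc2)[n:3][s:5][cH:7]1`

The two reactions shown share their class: either one, taken from left to right as drawn, is a 1,3-dipolar cycloaddition of a nitrile sulfide to an alkyne.

The 2-thienyl member and the methoxymethyl member share one left-hand molecule, the nitrile sulfide `c1ccc([C:1]#[N+:3][S-:5])cc1`, in which C1 carries a phenyl ring and is triply bonded to N3; N3 bears a positive formal charge and S5 a negative one. Its partner on the left-hand side is a terminal alkyne with the triple bond C8-C7 and the hydrogen on C7: `c1csc([C:8]#[CH:7])c1` in the 2-thienyl member and `COC[C:8]#[CH:7]` in the methoxymethyl member. The right-hand side of each reaction is one neutral molecule built on a five-membered ring of three carbons, one nitrogen and one sulfur: `c1ccc(-[c:1]2[n:3][s:5][cH:7][c:8]2-c2cccs2)cc1` and `COC[c:8]1[c:1](-c2ccccc2)[n:3][s:5][cH:7]1`. The new bonds are C1-C8 and S5-C7, and they close the ring in the sequence C1, N3, S5, C7, C8. The triple bonds C1-N3 and C8-C7 are gone; each of these atom pairs stays joined as a ring bond, and the formal charges on N3 and S5 are gone as well. The one group that is changed stands on C8, an atom whose bonds change: a 2-thienyl ring in one member, joined through the ring carbon next to its sulfur, and a methoxymethyl group in the other, joined through its methylene carbon. On the left-hand side that group is on an alkyne carbon; on the right-hand side it is on the ring atom C8, bonded to C1 and C7.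

What is compared throughout is the reaction energy at B3LYP-D3(BJ)/def2-SVP in the gas phase; right-hand side less left-hand side, taken between the separate, relaxed molecules of the two sides: that is either member's reaction energy; the structures of reactants and products were optimised once, at B3LYP-D3(BJ)/def2-SVP, and their harmonic frequencies come from that level too; which member has the lower, that is the more negative, reaction energy is said only for differences above 1.0 kcal/mol; in the zero-point-corrected energy each molecule's electronic energy is raised by the zero-point energy of its harmonic vibrations.

The reaction energies in electronic energy are -76.9 kcal/mol (the 2-thienyl member) and -81.6 kcal/mol (the methoxymethyl member): a difference of 4.7 kcal/mol, and the methoxymethyl member lies lower.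

In the zero-point-corrected energy the reaction energy of the 2-thienyl member is -73.0 kcal/mol and that of the methoxymethyl member -77.0 kcal/mol; the two differ by 4.0 kcal/mol, with the methoxymethyl member the lower.

The difference, the methoxymethyl member's reaction energy less the 2-thienyl member's, is what a formal exchange would cost or give: the methoxymethyl member's reaction forwards together with the 2-thienyl member's backwards.

From electronic energy to the zero-point-corrected energy, +3.9 kcal/mol is the shift of the 2-thienyl member's reaction energy and +4.6 kcal/mol that of the methoxymethyl member's; the difference was -4.7 kcal/mol and becomes -4.0 kcal/mol: a change of 0.7 kcal/mol.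

Within the class (434 counted pairs from 325 reactions), by size, reaction energies shift by 4.1 kcal/mol in the median and differences change by 0.1 kcal/mol; eight in ten differences change by no more than 0.3 kcal/mol; of 229 pairs with a lower member in electronic energy, that member is still the lower in the zero-point-corrected energy in 218, the other one in none, and the call is too close in 11; this pair was itself counted for the class.

If a pair is a new one of this class, take the difference as it stands in electronic energy and use that value in the zero-point-corrected energy: eight pairs out of ten stay within 0.3 kcal/mol; the ranking is kept in 218 of 229 ranked pairs; a difference changes by 0.1 kcal/mol in the median, a reaction energy on its own shifts by 4.1 kcal/mol: at least twice as much; whether the harmonic treatment is right in itself, these counts do not say.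

This pair: a change of 0.7 kcal/mol in the difference, outside the 0.3 kcal/mol that covers eight pairs in ten; and the methoxymethyl member keeps the lower reaction energy from electronic energy to the zero-point-corrected energy.

How often such an estimate holds was counted on some computed cases of the class; for further cases it may hold less often.

On the same geometries the more reliable ωB97M-V/def2-TZVP gives electronic reaction energies of -84.8 kcal/mol for the 2-thienyl member and -87.1 kcal/mol for the methoxymethyl member.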